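On the left of `C[S@:3](=[O:4])[CH2:8][CH2:1]C(F)(F)C(F)(F)F>>C[S:3][OH:4].FC(F)(F)C(F)(F)[CH:1]=[CH2:8]`, sulfur S3 carries a methyl group, oxygen O4 and the methylene carbon C8, and C8 is bonded to C1, which bears the pentafluoroethyl group. As drawn, from left to right, this step is a sulfoxide syn elimination. The reactant `C[S@:3](=[O:4])[CH2:8][CH2:1]C(F)(F)C(F)(F)F` is a sulfoxide whose sulfur is drawn with a defined configuration. C1 is a methylene carbon and H1 is one of its two hydrogens. All five fluorine atoms lie beyond C1, on the two carbons of the pentafluoroethyl group, and neither C1 nor C8 carries fluorine. Hydrogen H1 passes from C1 to O4: the H1-C1 bond breaks and the H1-O4 bond forms. The C8-S3 bond breaks in the same step, which parts the reactant into two molecules. C1-C8 rises to a double bond, and S3-O4 drops to a single bond. One product, `C[S:3][OH:4]`, is a sulfenic acid, with S3 bonded to the methyl group and to O4, and O4 bonded to the former H1. The other, `[CH2:8]=[CH:1]C(F)(F)C(F)(F)F`, is a terminal alkene, with C8 as its methylene end and the pentafluoroethyl group on C1. A solvent model enters by single points alone, on the geometries optimised in the gas phase; the barriers told here are electronic energies, all at B3LYP-D3(BJ)/def2-SVP; barriers are heights above the reactant at its lowest located minimum. This step has a barrier of 24.0 kcal/mol in a conductor-like polarizable continuum model of acetonitrile and one of 23.4 kcal/mol in the SMD (solvation model based on density) continuum model of acetonitrile, a shift of -0.6 kcal/mol with the change of model. Among the steps counted for the class, 96 in all, a median shift of -0.8 kcal/mol is found, and a span of -1.0 kcal/mol to -0.4 kcal/mol for eight of ten; this step, itself counted, lies within that span. With a further step of the class in view, the class's rule gives that step's barrier in the SMD model of acetonitrile as the one in the conductor-like model of acetonitrile less 0.8 kcal/mol, plus or minus 0.4 kcal/mol, the farthest that the span runs from its median; what the margin covers is the shift's spread among the counted steps, not a model's error. This step's barrier by the rule is 24.0 kcal/mol less 0.8 kcal/mol, which is 23.2 kcal/mol, beside 23.4 kcal/mol computed in the SMD model of acetonitrile; the two lie 0.2 kcal/mol apart, inside the margin; without the 0.8 kcal/mol of the rule the gap is 0.6 kcal/mol. Oxidised sulfur needs a larger basis than def2-SVP. On the same geometries the more reliable ωB97M-V/def2-TZVP puts this step's gas-phase barrier 10.9 kcal/mol higher than B3LYP-D3(BJ)/def2-SVP does.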